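`c1co[c:6]([C:7](=[O:4])[N-:9][Br:8])c1`

How high is the barrier of this step, and which number should I quote for it?

Let us start with the drawing. The molecule holds a five-membered ring with one oxygen in it. Ring carbon C6 sits next to that ring oxygen and carries the carbonyl carbon C7. C7 bears the oxygen O4 and the nitrogen N9, and N9 carries the negative charge and the bromine Br8. The step as drawn is `c1co[c:6]([C:7](=[O:4])[N-:9][Br:8])c1>>c1co[c:6]([N:9]=[C:7]=[O:4])c1.[Br-:8]`.

As drawn, from left to right, this step is a Hofmann rearrangement of an N-haloamide anion to an isocyanate and a halide ion.

Now compare the two sides. On the right, N9 sits between C6 and C7, C7 has O4 and N9 as its neighbours, and the bromine stands alone as an anion. The bond C6-N9 forms, while C6-C7 and N9-Br8 break. C7-N9 gains double-bond character.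

Before any numbers, let us follow a forecaster who saw the structures and no result. The forecaster expected the ring to slide from C7 to N9 as bromide departs, all in one coupled event. It reasoned that an electron-rich ring should stabilise the bridged transition state better than an alkyl or plain phenyl group would. It thought the anionic nitrogen would be a strong enough donor. The forecaster expected a large, well stabilised bromide to lower the barrier further. The forecaster judged that the barrier should lie clearly below what a saturated migrating group would demand. It also expected the step to run strongly downhill, because a weak nitrogen-bromine bond and a carbon-carbon single bond would give way to a strong cumulated double bond and a new bond from ring carbon to nitrogen. The charge should end up on a well-solvated halide.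

Now we need a convention. Energies are given in electronic energy at ωB97M-V/def2-TZVP//B3LYP-D3(BJ)/ma-def2-SVP (with p functions on hydrogen) in a conductor-like polarizable continuum model of water, unless something else is named, and a barrier is counted from the reactant at its lowest located minimum; the geometries were optimised in that medium too.

One saddle point can be quoted as several numbers, each of them correct, so let us begin with the bare electronic energy. The calculation gives a 20.9 kcal/mol barrier in electronic energy above the reactant at its lowest located minimum at ωB97M-V/def2-TZVP//B3LYP-D3(BJ)/ma-def2-SVP (with p functions on hydrogen) in a conductor-like polarizable continuum model of water. The blind forecast of 18.0 kcal/mol for the barrier in electronic energy above the reactant at its lowest located minimum at ωB97M-V/def2-TZVP//B3LYP-D3(BJ)/ma-def2-SVP (with p functions on hydrogen) in a conductor-like polarizable continuum model of water came out 2.9 kcal/mol too low.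

Now we walk through the other kinds of energy, one at a time. Next in line comes a 19.5 kcal/mol barrier in electronic energy with zero-point energy above the reactant at its lowest located minimum at ωB97M-V/def2-TZVP//B3LYP-D3(BJ)/ma-def2-SVP (with p functions on hydrogen) in a conductor-like polarizable continuum model of water. Enthalpy brings a 19.6 kcal/mol barrier in enthalpy above the reactant at its lowest located minimum at ωB97M-V/def2-TZVP//B3LYP-D3(BJ)/ma-def2-SVP (with p functions on hydrogen) in a conductor-like polarizable continuum model of water. The harmonic treatment of free energy yields a 19.1 kcal/mol barrier in free energy (harmonic, 1 atm) above the reactant at its lowest located minimum at ωB97M-V/def2-TZVP//B3LYP-D3(BJ)/ma-def2-SVP (with p functions on hydrogen) in a conductor-like polarizable continuum model of water. Treating the low modes after Grimme yields a 19.1 kcal/mol barrier in free energy (low modes after Grimme, 1 atm) above the reactant at its lowest located minimum at ωB97M-V/def2-TZVP//B3LYP-D3(BJ)/ma-def2-SVP (with p functions on hydrogen) in a conductor-like polarizable continuum model of water.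

One choice remains for a free energy. The standard state of a dissolved species is the reference pressure or concentration at which its free energy is quoted. Switching the harmonic treatment to the other standard state leaves us with a 19.1 kcal/mol barrier in free energy (harmonic, 1 M) above the reactant at its lowest located minimum at ωB97M-V/def2-TZVP//B3LYP-D3(BJ)/ma-def2-SVP (with p functions on hydrogen) in a conductor-like polarizable continuum model of water. With the low modes after Grimme, that standard state carries a 19.1 kcal/mol barrier in free energy (low modes after Grimme, 1 M) above the reactant at its lowest located minimum at ωB97M-V/def2-TZVP//B3LYP-D3(BJ)/ma-def2-SVP (with p functions on hydrogen) in a conductor-like polarizable continuum model of water.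

You can also ask where the count begins. The minimum at the reactant end of the path is a starting point of its own. Counted from there, the saddle point stands at a 20.5 kcal/mol barrier in electronic energy above the minimum at the reactant end of the path at ωB97M-V/def2-TZVP//B3LYP-D3(BJ)/ma-def2-SVP (with p functions on hydrogen) in a conductor-like polarizable continuum model of water.

Last, where does the step lead? The path yields a reaction energy of -38.2 kcal/mol in electronic energy between the minima at the two ends of the path at ωB97M-V/def2-TZVP//B3LYP-D3(BJ)/ma-def2-SVP (with p functions on hydrogen) in a conductor-like polarizable continuum model of water. The path also shows a reaction energy of -41.3 kcal/mol in electronic energy between the minima at the two ends of the path at B3LYP-D3(BJ)/ma-def2-SVP (with p functions on hydrogen) in a conductor-like polarizable continuum model of water. The step has a reaction energy of -35.1 kcal/mol in electronic energy between the separate, relaxed molecules of the two sides at ωB97M-V/def2-TZVP//B3LYP-D3(BJ)/ma-def2-SVP (with p functions on hydrogen) in a conductor-like polarizable continuum model of water. The blind forecast of -30.0 kcal/mol for the reaction energy in electronic energy between the separate, relaxed molecules of the two sides at ωB97M-V/def2-TZVP//B3LYP-D3(BJ)/ma-def2-SVP (with p functions on hydrogen) in a conductor-like polarizable continuum model of water came out 5.1 kcal/mol too high.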